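Student: How high is the barrier when `[H]/[N:4]=[CH:9]\C` and `C[C:8](N)=[O:3]` close to the ring of `CC1NOC1(C)N`, and what does the saddle point look like?

Tutor: Let me begin with how somebody who saw only the drawings went about it. The forecaster thought at once of two double bonds laid across each other to close a small ring. It reasoned that such a union of two pi systems is disfavoured by its orbitals, and that this alone should make the climb costly. The forecaster argued further that the amino group on the carbonyl carbon stabilises that double bond, so it should be reluctant to open. The forecaster judged the pairing of the ends to be mismatched: two electrophilic carbons would have to meet, and the two nucleophilic heteroatoms would be pushed against each other. The product was expected to be a poor reward, with a weak link between oxygen and nitrogen, so the reaction should run against the energy. The forecaster concluded that the geometry at the top should be late. For the two new contacts it expected the link between the carbons to develop more easily, and it guessed a slightly greater distance for the heteroatom pair.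

Now to what can be read from the drawings and what the calculation adds. To keep the names straight, partner A is `[H]/[N:4]=[CH:9]\C`, which bears N4 and C9, and partner B is `C[C:8](N)=[O:3]`, which bears O3 and C8. In the product these four atoms make up a ring of four members. C8-C9 forms and O3-N4 forms. C9-N4 drops to a single bond, and so does C8-O3, as the drawn product shows. At the saddle point the reacting atoms form a ring of four atoms, and the path has a single stage.

Take the geometry there. For the carbon pair the optimised structure has a C8-C9 distance of 1.85 Å at the transition state, on the way to a C8-C9 distance of 1.55 Å at the product end of the path. On that length, the blind forecast of 1.95 Å for C8-C9 at the transition state was 0.10 Å too long, which counts as a hit. The heteroatom pair stands at an O3-N4 distance of 1.98 Å, and the ring ends with an O3-N4 distance of 1.47 Å at the product end of the path. The blind forecast of 2.05 Å for O3-N4 at the transition state was 0.07 Å too long, which counts as a hit.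

Distances alone do not tell how much bonding there is, and a second measure helps. A word on terms: by bond order is meant the Wiberg bond order in the IAO basis, by charge the IAO charge, at B3LYP-D3(BJ)/def2-SVP. By that measure, the bond order of C8-C9 at the transition state, 0.53, and that of O3-N4, 0.49, are about the same. The two former double bonds show a bond order of 1.26 for C9-N4 at the transition state and a bond order of 1.13 for C8-O3. Counted as progress, on average the two forming bonds stand at 53% of their change in bond order, and the calculation adds a synchronicity of 0.94 at the transition state. As for where on the path the saddle point lies, the blind forecast that the transition state would be late does not hold: this is a central transition state.

That leaves your question about the height. The convention comes before any energy: the level is M06-2X/def2-TZVP//B3LYP-D3(BJ)/def2-SVP in the gas phase and the energies are given in electronic energy, unless something else is named; a barrier is counted from the separated molecules. It is instructive to split the cost between the two molecules, each bent into the shape it has at the top. There, the electronic distortion energy of partner A at B3LYP-D3(BJ)/def2-SVP in the gas phase, 17.3 kcal/mol, is smaller than that of partner B, 34.6 kcal/mol. Between the two bent molecules the calculation finds an electronic interaction energy of 30.5 kcal/mol between the two distorted partners at the transition state at B3LYP-D3(BJ)/def2-SVP in the gas phase. For the climb itself, the method of the geometries yields a barrier of 82.5 kcal/mol in electronic energy above the separated molecules at B3LYP-D3(BJ)/def2-SVP in the gas phase. A second functional on the same geometries returns a barrier of 87.4 kcal/mol in electronic energy above the separated molecules at ωB97M-V/def2-TZVP//B3LYP-D3(BJ)/def2-SVP in the gas phase. The reference value of this answer is a barrier of 90.0 kcal/mol in electronic energy above the separated molecules at M06-2X/def2-TZVP//B3LYP-D3(BJ)/def2-SVP in the gas phase. Set against that number, the blind forecast of 52.0 kcal/mol for the barrier in electronic energy above the separated molecules at M06-2X/def2-TZVP//B3LYP-D3(BJ)/def2-SVP in the gas phase was 38.0 kcal/mol too low.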